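Which bonds have to be made and which broken in `C[C:1](=[O:3])[CH:7]=[C:2]=[O:6].Brc1ccc([C:4]#[CH:10])cc1>>C[c:1]1[o:3][c:4](-c2ccc(Br)cc2)[cH:10][c:2](=[O:6])[cH:7]1`? O3-C4 and C2-C10 are the two to make, and every other change is one of bond order between atoms that stay joined. The step drawn here, read from left to right, is a [4+2] cycloaddition of an alpha-oxoketene with an alkyne to a 4H-pyran-4-one. What are the two molecules? The alpha-oxoketene `C[C:1](=[O:3])[CH:7]=[C:2]=[O:6]` is an open chain. C1 carries a methyl group and is doubly bonded to O3; a single bond joins C1 to C7; C7 carries one hydrogen and is doubly bonded to C2; and C2 is doubly bonded to O6, with nothing else on it. Read along that chain and you have four atoms in a row, O3, C1, C7 and C2, and both ends of that row take a new bond. The alkyne `[CH:10]#[C:4]c1ccc(Br)cc1` offers two atoms, C4 and C10, joined by a triple bond. C10 is the terminal carbon and carries one hydrogen. C4 carries a benzene ring with bromine para to the alkyne. Which end bonds to which? O3 bonds to C4, the carbon with the aryl ring, and C2 bonds to C10, the carbon with the hydrogen. And within the chain? O3-C1 drops to a single bond, C1-C7 rises to a double bond, and C7-C2 drops to a single bond. The triple bond C4-C10 becomes a double bond. What do you get? The product `C[c:1]1[cH:7][c:2](=[O:6])[cH:10][c:4](-c2ccc(Br)cc2)[o:3]1` has a new six-membered ring of O3, C4, C10, C2, C7 and C1, with O3 as its one ring oxygen. C1 keeps the methyl group, C4 keeps the aryl ring, C2 bears O6 as a ring carbonyl, and C7 and C10 each keep their hydrogen. Counted from the separated molecules; in this class two molecules meet at the saddle point; all at B3LYP-D3(BJ)/def2-SVP in the gas phase, the geometries and harmonic frequencies too. Zero-point energy is what a molecule's vibrations keep at absolute zero; a barrier takes in its change from starting point to saddle point. This reaction's barrier: 10.8 kcal/mol in electronic energy, 11.5 kcal/mol with zero-point energy; the correction is +0.7 kcal/mol. 239 reactions counted for the class: a median correction of +1.0 kcal/mol, four in five between +0.7 kcal/mol and +1.3 kcal/mol. Adding 1.0 kcal/mol to the electronic barrier of each of these reactions gave the one with zero-point energy to within 0.3 kcal/mol in at least four cases in five: the margin to keep. Here: 10.8 kcal/mol plus 1.0 kcal/mol makes 11.8 kcal/mol, against 11.5 kcal/mol computed: 0.3 kcal/mol apart, inside the margin. This step's electronic barrier is better taken from ωB97M-V/def2-TZVP, which on the same geometries gives 19.9 kcal/mol.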